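We put the step on the board: `O=[S:1]1(=O)[CH2:9][CH:10]=[CH:8][CH:7]=[C:2](C2CCCC2)[CH2:5]1>>O=[S:1]=O.C1CCC([C:2](/[CH:7]=[CH:8]\[CH:10]=[CH2:9])=[CH2:5])C1`. To the forecaster the first point of interest was the cyclopentyl group on C2 next to C5.

Let us walk round the ring before we go on. S1 carries its two oxygens and is bonded to the methylene carbons C9 and C5. From C9 the seven-membered ring runs through C10, C8, C7 and C2 and closes at C5. The cyclopentyl group stands on C2. C9-S1 and C5-S1 break and sulfur dioxide leaves. C9-C10, C8-C7 and C2-C5 rise to double bonds, while C10-C8 and C7-C2 drop to single bonds. As drawn, from left to right, this step is a cheletropic loss of sulfur dioxide from a 2,7-dihydrothiepine 1,1-dioxide to a hexa-1,3,5-triene whose middle double bond is cis along the chain.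

Back to the forecaster's line of thought, taken slowly. The forecaster reasoned that the substituted neighbour should stabilise radical or allylic character developing at C5, which is probably mistaken, since an alkyl group on the middle carbon of an allyl unit adds little stabilisation. It concluded that C5-S1 would run ahead and end up clearly longer than C9-S1 at the saddle point. Both bonds should stretch before the triene could take over, and neither would be fully broken there. On the height of the pass, the forecaster expected the seven-membered ring to lose sulfur dioxide more easily than its five-membered analogue. It reasoned that the developing triene would already be partly unsaturated. The forecaster pictured both bonds to sulfur as stretched and the new double bonds as only partly formed, and it concluded that the transition state would be central.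

Now we turn to the calculation, and we begin with the ring at rest. The optimised reactant has C9-S1 measuring 1.84 Å at the reactant end of the path and C5-S1 measuring 1.84 Å.

We move up to the saddle point and take the bond to the unsubstituted end. The optimised structure has C9-S1 measuring 2.54 Å at the transition state, and the forecast of 2.25 Å for C9-S1 is 0.29 Å shorter than the calculated value. On the side of the cyclopentyl group we write down C5-S1 measuring 2.20 Å. The forecast of 2.45 Å for C5-S1 is 0.25 Å longer than the calculated value.

Lengths are one ruler, and we want a second one. By bond order is meant the Wiberg bond order in the IAO basis, by charge the IAO charge, at B3LYP-D3(BJ)/def2-SVP. For the two bonds to sulfur, the calculation has a C9-S1 bond order of 0.19 at the transition state and a C5-S1 bond order of 0.37. Along the carbon chain we note a C9-C10 bond order of 1.59, a C8-C7 bond order of 1.53 and a C2-C5 bond order of 1.39. The two remaining links of the chain show a C10-C8 bond order of 1.30 and a C7-C2 bond order of 1.31.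

Let us also write the charges on the board, each atom with its two values. The sulfur goes from 1.91 e on S1 at the reactant end of the path to 1.47 e on S1 at the transition state. The unsubstituted methylene carbon goes from -0.44 e on C9 at the reactant end of the path to -0.29 e on C9 at the transition state. Its partner goes from -0.44 e on C5 at the reactant end of the path to -0.36 e on C5 at the transition state.

How far along are we at the top of the pass? C9-S1 stands at 75% of its change in bond order, and C5-S1 stands at 54% of its change in bond order. The two breaking bonds have made 64% of their change in bond order on average. Along the path the bonds change in one stage. At the transition state, C9-S1 is further along than C5-S1. The forecast that C5-S1 would run ahead and be the longer bond does not hold. The blind forecast that the transition state would be central does not hold: the saddle point is late.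

That leaves the energies, and we fix the convention on the board: unless something else is named, an energy here is a free energy (low modes after Grimme, 1 atm) at ωB97M-V/def2-TZVP on geometries from B3LYP-D3(BJ)/def2-SVP in the gas phase, and a barrier is counted from the reactant at its lowest located minimum. For the overall step, from the ring to the two separate molecules, the calculation has a reaction energy in free energy (low modes after Grimme, 1 atm) between the separate, relaxed molecules of the two sides at ωB97M-V/def2-TZVP//B3LYP-D3(BJ)/def2-SVP in the gas phase that comes to 5.5 kcal/mol.

Next, a word on the surroundings of the molecule. Going from the gas phase to the SMD (solvation model based on density) continuum model of acetonitrile at B3LYP-D3(BJ)/def2-SVP, in electronic energy, raises the barrier, counted from the reactant at its lowest located minimum, by 1.2 kcal/mol. Going from the gas phase to the SMD (solvation model based on density) continuum model of toluene at B3LYP-D3(BJ)/def2-SVP, in electronic energy, moves the barrier, counted from the reactant at its lowest located minimum, by 0.8 kcal/mol, which counts as about the same.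

How high is the pass we have been drawing? The barrier in free energy (low modes after Grimme, 1 atm) above the reactant at its lowest located minimum in the gas phase, always with the saddle point and the minima on both sides as optimised at B3LYP-D3(BJ)/def2-SVP, comes to 17.4 kcal/mol at B3LYP-D3(BJ)/def2-SVP, 26.1 kcal/mol at PBE0-D3(BJ)/def2-SVP, 31.4 kcal/mol at PBE0-D3(BJ)/def2-TZVP, 33.3 kcal/mol at ωB97X-D/def2-TZVP and 34.4 kcal/mol at ωB97M-V/def2-TZVP. The blind forecast of 28.0 kcal/mol for the barrier in free energy (low modes after Grimme, 1 atm) above the reactant at its lowest located minimum at ωB97M-V/def2-TZVP//B3LYP-D3(BJ)/def2-SVP in the gas phase lies 6.4 kcal/mol under the calculated value.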